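The bonds to be made and broken come straight from `CC(=O)c1ccc([C:6]2=[C:5](Cl)[C:10](=[O:4])[C:9](=[O:8])[O:1]2)cc1>>CC(=O)c1ccc([C:6]([C:5](Cl)=[C:10]=[O:4])=[O:1])cc1.[C-:9]#[O+:8]`: O1-C9 and C9-C10 break, and the remaining changes are changes of order between atoms already joined.

As drawn, from left to right, this step is a loss of carbon monoxide from a furan-2,3-dione to an alpha-oxoketene.

What does the starting molecule hold? The reactant `CC(=O)c1ccc([C:6]2=[C:5](Cl)[C:10](=[O:4])[C:9](=[O:8])[O:1]2)cc1` has a ring of five atoms: O1, C6, C5, C10 and C9. O1 is the ring oxygen and is joined to C6 and to C9. C6 and C5 share the ring's carbon-carbon double bond. C10 carries O4 and C9 carries O8, each as a carbonyl oxygen, and C10 is bonded to C9, so the two carbonyl groups stand side by side in the ring. C9 therefore has three neighbours: O1, C10 and O8.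

What sits on these atoms besides? C5 bears a chlorine atom. C6 bears a phenyl ring, and that ring carries an acetyl group para to C6. C10 and C9 bear nothing beyond their oxygens and their ring neighbours. The chlorine stays on C5 and the aryl group stays on C6 on both sides of the arrow, and the acetyl group is drawn alike on both sides.

What leaves? C9 goes off with O8 alone, as `[C-:9]#[O+:8]`, carbon monoxide. Both of the bonds that break are bonds of C9. C9-O8 rises to a triple bond.

What stays behind? The remaining four ring atoms and their groups make up the open chain `CC(=O)c1ccc([C:6](=[O:1])[C:5](Cl)=[C:10]=[O:4])cc1`. O1 stays on C6, and O1-C6 rises to a double bond. C6 is now a ketone carbon between the aryl group and C5. C5-C6 drops to a single bond. C10-C5 rises to a double bond. C10 keeps O4, and the atoms C5, C10 and O4 make up the ketene unit of the product, with the chlorine on C5. One molecule has become two: C9 and O8 in the one, O1, O4, C5, C6 and C10 in the other.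

How far have the breaking bonds O1-C9 and C9-C10 come at the saddle point of this step?

A bond's progress is the share made of its change in Wiberg bond order from end to end of the path; the energies, electronic, in the gas phase, at B3LYP-D3(BJ)/def2-SVP, count from the minimum at the reactant end of the path. The barrier comes to 35.0 kcal/mol, the reaction energy to +25.8 kcal/mol. The saddle point has O1-C9 at 2.17 Å (bond order 0.19) and C9-C10 at 2.15 Å (bond order 0.30). There the two breaking bonds have come 74% of their way on the mean; in its class, 158 steps computed alike, the median is 69% and eight of ten lie between 65% and 74%: this step lies at the upper edge of that span, within a point of its end. Cut in two at their median reaction energy, +18.8 kcal/mol, these steps part so: the less uphill half has its saddle points at a median of 67%, the other half at 72%: in this class the bonds have come less far at the saddle points of the less uphill steps; this step is of the more uphill half. Three classes, computed alike and ordered by their median reaction energies, each with that median and, behind it, the median of how far the bonds have come at its saddle points: 410 steps of the kind a 1,3-dipolar cycloaddition of a nitrile sulfide to an alkene: -33.6 kcal/mol, 27%; 90 steps of the kind a [3,3]-sigmatropic rearrangement of an allylic imidate to an amide (the Overman type): -19.1 kcal/mol, 45%; this step's own class, 158 steps: +18.8 kcal/mol, 69%. Of every 100 steps of this step's class 78 have the bond in O1-C9's place further along at the saddle point, 0 the one in C9-C10's place, and in 22 the two are level or no call can be made; in this step O1-C9 is the further along. On a next step of this step's class allow for 5 points to either side of the class's median: eight of ten or more of its steps lie within that; less far the less uphill that next step is. B3LYP-D3(BJ)/def2-SVP puts this step's reaction energy too high: on the same geometries ωB97M-V/def2-TZVP gives +18.0 kcal/mol. At ωB97M-V/def2-TZVP the median reaction energy for this step's class would be about +12 kcal/mol in place of +18.8 kcal/mol. At ωB97M-V/def2-TZVP the median reaction energy for the 1,3-dipolar cycloaddition of a nitrile sulfide to an alkene would be about -44 kcal/mol in place of -33.6 kcal/mol.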